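Look at what sits on and next to the reacting atoms in this drawing: `Cc1cc(C2CC2)c[n:1]c1.C[C:5](=[O:3])[O:8][OH:7]>>Cc1cc(C2CC2)c[n+:1]([O-:7])c1.C[C:5]([OH:3])=[O:8]`. As drawn, from left to right, this step is an oxidation of a pyridine at nitrogen to its N-oxide by a peracid. What do you find at N1? Two ring carbons flank it, and each of them carries a hydrogen. Each of those carbons is bonded in turn to a ring carbon with a substituent: the methyl group on one side, the cyclopropyl group on the other. The pyridine ring has six atoms, and the cyclopropyl ring has three.

And the other molecule on the left? It is the peracid. Its C5 carries a methyl group and is double-bonded to O3. The same carbon is single-bonded to O8, O8 is bonded to O7, and O7 is bonded to H7.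

What stands on the right? You see the N-oxide of that pyridine, with a formal plus charge on N1 and a formal minus charge on O7. In this product, N1 has three bonded neighbours: its two ring carbons and O7. Beside it stands the carboxylic acid, in which the former H7 sits on O3.

Which bonds are new, and which are gone? O7 passes from O8 to N1: N1-O7 forms and O7-O8 breaks. H7 passes from O7 to O3: H7-O3 forms and O7-H7 breaks. And what happens at C5? C5-O8 rises to a double bond, and C5-O3 drops to a single bond.

One set of geometries, optimised at B3LYP-D3(BJ)/def2-SVP, serves both levels; electronic energies in the gas phase are used throughout; each reaction energy is taken between the separate, relaxed molecules of the two sides. This step's reaction energy is -26.2 kcal/mol at B3LYP-D3(BJ)/def2-SVP and -25.6 kcal/mol at B3LYP-D3(BJ)/def2-TZVP; the shift is +0.6 kcal/mol. Among the 58 steps counted for this class, the shift has its median at +1.0 kcal/mol; +0.8 kcal/mol to +1.5 kcal/mol holds eight of ten; this step is not among those counted; it lies under that span. For a further step of this class, the class's rule gives that step's reaction energy at B3LYP-D3(BJ)/def2-TZVP as the one at B3LYP-D3(BJ)/def2-SVP plus 1.0 kcal/mol, with a margin of 0.5 kcal/mol, as far as that span reaches from the median; it is the shift's spread that the margin measures: how near either level comes to the true value is another matter. Applied to this step, the rule turns -26.2 kcal/mol into -25.2 kcal/mol (plus 1.0 kcal/mol); the value computed at B3LYP-D3(BJ)/def2-TZVP is -25.6 kcal/mol; the two values lie 0.4 kcal/mol apart, inside the margin; without the median shift the two values lie 0.6 kcal/mol apart; since the margin is the span's longer side, a step beyond the end nearer the median can still lie inside it.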